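`C[C:4](C)=[S+:8][O-:5].CC/[CH:2]=[CH:7]/C=O>>CC[C@H:2]1[C:4](C)(C)[S:8][O:5][C@@H:7]1C=O`

`C[C:4](C)=[S+:8][O-:5].CO/[CH:2]=[CH:7]/C=O>>CO[C@@H:2]1[C:4](C)(C)[S:8][O:5][C@H:7]1C=O`

The two reactions drawn here belong to one class: read from left to right, each is a 1,3-dipolar cycloaddition of a sulfine (a thiocarbonyl oxide) to an alkene.

Both reactions start from the same sulfine, and both alkenes carry a formyl group on C7. The sulfine is a chain of three atoms, C4, S8 and O5: C4 holds two methyl groups and a double bond to S8, S8 carries the formal plus charge, and O5 carries the formal minus charge. The partner in each case is an aldehyde with a trans double bond between C2 and C7, and C7 is the alkene carbon joined to the formyl group. In both the ethyl member and the methoxy member two new bonds form, C4-C2 and O5-C7, and no bond breaks outright; C4-S8 drops to a single bond and C2-C7 drops to a single bond. The one group that is changed stands on C2: an ethyl group in the ethyl member, and a methoxy group, bound through its oxygen, in the methoxy member. It sits directly on an atom that takes a new bond. Each product is a saturated five-membered ring of C2, C4, S8, O5 and C7, with the two methyl groups on C4, the formyl group on C7 and the changed group on C2.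

Each structure is the one optimised at B3LYP-D3(BJ)/def2-SVP, whatever the level of its energy; both members' barriers are counted from the separated molecules; no lower barrier is named where the two lie within 1.0 kcal/mol; the kind of energy and the medium stay the same throughout: electronic energy, in the gas phase.

For the ethyl member the barrier at B3LYP/def2-SVP is 23.6 kcal/mol, for the methoxy member it is 27.8 kcal/mol: the ethyl member has the lower barrier, by 4.2 kcal/mol.

At B3LYP-D3(BJ)/def2-SVP the barrier is 12.3 kcal/mol for the ethyl member and 16.9 kcal/mol for the methoxy member, a gap of 4.6 kcal/mol with the ethyl member as the lower.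

From B3LYP/def2-SVP to B3LYP-D3(BJ)/def2-SVP the ethyl member's barrier moves by -11.3 kcal/mol and the methoxy member's by -10.9 kcal/mol; taken as the methoxy member's barrier less the ethyl member's, the gap is +4.2 kcal/mol at B3LYP/def2-SVP and +4.6 kcal/mol at B3LYP-D3(BJ)/def2-SVP, a move of 0.4 kcal/mol.

Over 450 counted pairs, made of 356 reactions of this class, the same change of level moves a barrier by 10.1 kcal/mol in the median and a pair's gap by 0.6 kcal/mol, sizes without sign; eight of ten gaps move by 1.1 kcal/mol or less; of the 294 pairs with a called gap at B3LYP/def2-SVP the order is the same at B3LYP-D3(BJ)/def2-SVP for 256, the other way round for none and too close to call for 38; this pair is among those counted.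

Where a further pair of the class comes in, the gap at B3LYP-D3(BJ)/def2-SVP is usually found within 1.1 kcal/mol of the gap at B3LYP/def2-SVP; a single barrier is another matter: its median move, 10.1 kcal/mol, is at least twice the gap's, 0.6 kcal/mol; how true either level is lies outside these numbers.

This pair's gap moves by 0.4 kcal/mol, within the allowance of 1.1 kcal/mol; the pair's order holds: the ethyl member has the lower barrier at B3LYP/def2-SVP and at B3LYP-D3(BJ)/def2-SVP.

How often such an estimate holds was counted on some computed cases of the class; for further cases it may hold less often.

The def2-SVP basis is too small for the bonds of oxidised sulfur. B3LYP-D3(BJ)/def2-SVP puts the barriers too low: on the same geometries ωB97M-V/def2-TZVP gives 24.4 kcal/mol for the ethyl member and 29.8 kcal/mol for the methoxy member.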